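Which bonds have to be made and broken in `C=CC[N+:1](=[CH2:4])[O-:8].CS[C:7]#[CH:6]>>C=CC[N:1]1[CH2:4][CH:6]=[C:7](SC)[O:8]1`? The step drawn here, read from left to right, is a 1,3-dipolar cycloaddition of a nitrone to an alkyne. You have two bonds to make: C4-C6 and O8-C7. Does any pair of atoms part company? No pair does in the drawing. C4-N1 drops to a single bond, and C6-C7, a triple bond in the alkyne, is a double bond in the product. Now look at each molecule. On the left stands the nitrone `C=CC[N+:1](=[CH2:4])[O-:8]`: N1 carries a formal positive charge and an allyl group, it is double-bonded to the methylene carbon C4, and it holds O8, which carries the formal negative charge. Beside it stands the alkyne `[CH:6]#[C:7]SC`: C6 is the terminal carbon and bears one hydrogen, and C7 bears a methylthio group through its sulfur. On the right stands one neutral molecule, `C=CC[N:1]1[CH2:4][CH:6]=[C:7](SC)[O:8]1`, with a five-membered ring running N1, C4, C6, C7, O8. What do the carbons of the new bonds carry there? C4 is a ring methylene with two hydrogens, C6 bears one hydrogen, and C7 holds both O8 and the sulfur of the methylthio group. The energies are electronic, in the gas phase; each reaction energy is taken between the separate, relaxed molecules of the two sides; both levels are run on one set of geometries, from B3LYP-D3(BJ)/def2-SVP. At B3LYP/def2-SVP this step's reaction energy is -45.8 kcal/mol; at B3LYP-D3(BJ)/def2-SVP it is -51.9 kcal/mol: a shift of -6.1 kcal/mol. For this class (416 counted steps), the shift has its median at -6.9 kcal/mol; -8.7 kcal/mol to -5.4 kcal/mol holds eight of ten; this step, one of those counted, lies inside that span. On a further step of the class, the reaction energy at B3LYP-D3(BJ)/def2-SVP is estimated as the one at B3LYP/def2-SVP less 6.9 kcal/mol, allowing 1.8 kcal/mol (how far the span above reaches from its median); what the margin covers is the shift's spread among the counted steps, not the error of either level. For this step the rule yields -45.8 kcal/mol less 6.9 kcal/mol, that is -52.7 kcal/mol; the calculation at B3LYP-D3(BJ)/def2-SVP has -51.9 kcal/mol; the difference, 0.8 kcal/mol, is inside the margin.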